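How close can one come to this step with only the drawing in hand?

Let us begin with what the forecaster could see, and what it could not. The forecaster saw the structures, the bonds that change, the level and the medium; it saw no number of the calculation. You and I can put ourselves in the same seat, so here is the drawing: `CO[C:4](=O)[C@@:7]1(C)[CH:5]=[CH:3][C:1](C2CC2)=[CH:6]1>>CO[C:4](=O)[C@@H:5]1[C:7](C)=[CH:6][C:1](C2CC2)=[CH:3]1`.

Take your time over the two sides. The ring has five carbons: C7, C5, C3, C1 and C6. In the reactant C7 is quaternary, and it carries the methyl group, the ester carbon C4 and its two ring neighbours C5 and C6. C1 bears the cyclopropyl group. The ring double bonds of the reactant are C5-C3 and C1-C6.

Now compare the right-hand side. C4-C7 breaks and C4-C5 forms, so the ester group ends up on C5, which keeps its hydrogen. In the ring C5-C3 drops to a single bond and C1-C6 drops to a single bond. C7-C6 rises to a double bond and C3-C1 rises to a double bond. The methyl group stays on C7 and the cyclopropyl group stays on C1.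

The step drawn here, read from left to right, is a [1,5]-sigmatropic shift of an acyl group around a cyclopentadiene ring.

Here is how the forecaster went on from there. The forecaster reasoned that the ester carbon would make a good group to move around the ring. It thought that the antibonding orbital of the carbonyl could take electron density from the ring at the transition state. The forecaster argued that this should stabilise the bridged arrangement well beyond what a plain alkyl group would enjoy. It concluded that the barrier should fall well below that of an alkyl group moving around such a ring.

The forecaster expected the product to be the more comfortable side, with the cyclopropyl group still conjugated and the methyl group on a trigonal carbon. It reasoned that this should nudge the transition state toward the reactant. Both C4-C7 and C4-C5 were expected to stretch well beyond a normal single bond, and the forecaster expected C4-C7 to stay somewhat shorter than C4-C5. The forecaster pictured C4 as partly bonded to both C7 and C5, with the ring bonds only partly reorganised. It concluded that the transition state would be central rather than clearly early or late.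

Now let us turn to the calculation, one question at a time. The path runs in one stage. The saddle point on that path has a single imaginary frequency of 621i cm-1. Of the stretching of the two forming and breaking bonds in the imaginary mode, C4-C5 makes up 52%.

Next comes the height of the climb. Energies are given in electronic energy at ωB97X-D/def2-TZVP//B3LYP-D3(BJ)/def2-SVP in the gas phase and a barrier is counted from the reactant at its lowest located minimum, unless something else is named. How much does the medium change that climb? The barrier, counted from the reactant at its lowest located minimum, moves by 0.2 kcal/mol on the way from the gas phase into the SMD (solvation model based on density) continuum model of toluene, at B3LYP-D3(BJ)/def2-SVP, in electronic energy: the two values count as about the same. The barrier, counted from the reactant at its lowest located minimum, moves by 0.4 kcal/mol on the way from the gas phase into the SMD (solvation model based on density) continuum model of acetonitrile, at B3LYP-D3(BJ)/def2-SVP, in electronic energy: the two values count as about the same. Then there is the choice of method. Keeping the structures of the saddle point and of the minima on both sides as B3LYP-D3(BJ)/def2-SVP gave them, the barrier in electronic energy above the reactant at its lowest located minimum in the gas phase is 28.4 kcal/mol at B3LYP-D3(BJ)/def2-SVP, 28.3 kcal/mol at B3LYP/6-31G(d), 29.2 kcal/mol at M06-2X/6-31G(d), 27.6 kcal/mol at PBE0-D3(BJ)/def2-TZVP and 30.7 kcal/mol at ωB97X-D/def2-TZVP. The blind forecast of 25.0 kcal/mol for the barrier in electronic energy above the reactant at its lowest located minimum at ωB97X-D/def2-TZVP//B3LYP-D3(BJ)/def2-SVP in the gas phase was 5.7 kcal/mol too low.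

Now for the geometry, starting with the bond that breaks. The path starts at a C4-C7 distance of 1.53 Å at the reactant end of the path and reaches a C4-C7 distance of 1.90 Å at the transition state. The forecast of 2.10 Å for C4-C7 was 0.20 Å too long.

The bond that forms is next, and we read it from the far end. The path closes with a C4-C5 distance of 1.52 Å at the product end of the path, and the saddle point holds a C4-C5 distance of 1.89 Å at the transition state. The forecast of 2.25 Å for C4-C5 was 0.36 Å too long.

Lengths alone leave one thing open, and for that we need a measure of how far each bond has come. By bond order is meant the Wiberg bond order in the IAO basis, by charge the IAO charge, at B3LYP-D3(BJ)/def2-SVP. The two bonds at the ester carbon show C4-C5 with a bond order of 0.43 at the transition state and C4-C7 with a bond order of 0.43. Around the ring, the saddle point has C7-C6 with a bond order of 1.32 and C3-C1 with a bond order of 1.37. Beside them stand C5-C3 with a bond order of 1.37 and C1-C6 with a bond order of 1.41. C4-C5 stands at 45% of its change in bond order, and C4-C7 stands at 54% of its change in bond order. On average the two forming and breaking bonds stand at 50% of their change in bond order.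

That leaves the overall look of the saddle point. The blind forecast that the transition state would be central holds: this is a central transition state.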